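I start at the reactant end of the path, with the whole bicyclic skeleton in place. The reaction I have to run is `O=[C:11]1[O:2][C@H:1]2[CH:3]=[CH:4][C@:8]1(F)[C:10](C1CC1)=[CH:6]2>>O=[C:11]=[O:2].F[c:8]1[cH:4][cH:3][cH:1][cH:6][c:10]1C1CC1`. The step drawn here, read from left to right, is a retro-Diels-Alder loss of carbon dioxide from the bicyclic adduct of a 2-pyrone and an alkyne.

I read the reactant atom by atom. C1 and C8 are the two bridgeheads. Three bridges join them. One bridge is O2 and C11. One is C3 and C4, with a double bond between them. One is C10 and C6, also with a double bond. Any two of the bridges close a ring of six atoms. C1 carries a hydrogen. C8 carries the fluorine. C10 carries the cyclopropyl group. C11 carries the carbonyl oxygen.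

Now the bonds. Two bonds break: C8-C11 and C1-O2. That frees the bridge of O2 and C11, and O2-C11 rises to a double bond. What leaves is `O=C=O`. Six carbons stay: C1, C3, C4, C8, C10 and C6. They already form a closed ring in the reactant. They come out as the ring of `Fc1ccccc1C1CC1`, with the fluorine and the cyclopropyl group on neighbouring carbons.

That is all I can read off the drawing. For the rest I follow the two breaking bonds along the computed path, by length and by bond order. By bond order is meant the Wiberg bond order in the IAO basis. The level is B3LYP-D3(BJ)/def2-SVP in the gas phase and the energies are given in electronic energy, unless something else is named; a barrier is counted from the minimum at the reactant end of the path.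

I begin with C1-O2 and C8-C11 on the climb. 25% into the stretch of the path in which the bonds change, the electronic energy at B3LYP-D3(BJ)/def2-SVP in the gas phase stands at 11.5 kcal/mol above the minimum at the reactant end of the path; C8-C11 is 1.69 Å long (bond order 0.71), C1-O2 is 1.83 Å long (0.57).

Where does the transition state lie? The transition state comes at 33% of the stretch of the path in which the bonds change.

How high does it stand? The calculation gives a barrier of 12.4 kcal/mol in electronic energy above the minimum at the reactant end of the path at B3LYP-D3(BJ)/def2-SVP in the gas phase. A second level gives a barrier of 17.3 kcal/mol in electronic energy above the minimum at the reactant end of the path at ωB97M-V/def2-TZVP//B3LYP-D3(BJ)/def2-SVP in the gas phase.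

Which of the two bonds has moved further at that saddle point? At the transition state, C8-C11 is less advanced than C1-O2.

How far have the two bonds come by then? The two breaking bonds have made 37% of their change in bond order at the transition state, on average: by that measure (under 40% early, over 60% late) it is early; where it lies on the way, in per cent of the stretch, is another measure.

Do C8-C11 and C1-O2 change together or one after the other? Along the path C8-C11 lags behind C1-O2. Bond by bond, C1-O2 reaches half of its change at 35% of the stretch of the path in which the bonds change, and C8-C11 reaches half of its change at 50% of that stretch. The path runs in one stage.

Now I turn to C8-C11 and C1-O2 on the other side of the saddle point. 76% into the stretch of the path in which the bonds change, the electronic energy at B3LYP-D3(BJ)/def2-SVP in the gas phase stands at 11.0 kcal/mol below the minimum at the reactant end of the path; C8-C11 is 2.15 Å long (bond order 0.18), C1-O2 is 2.22 Å long (0.07). At 76% of that stretch the path is not yet at its end: the energy there lies 44.1 kcal/mol above the minimum at the product end of the path. The step has a reaction energy in electronic energy between the minima at the two ends of the path at B3LYP-D3(BJ)/def2-SVP in the gas phase that comes to -55.1 kcal/mol.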